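Look at what hangs on the reacting atoms in `c1ccc([N+:6](=[CH2:7])[O-:8])cc1.C[C:1]#[C:3]c1ncco1>>C[C:1]1=[C:3](c2ncco2)[CH2:7][N:6](c2ccccc2)[O:8]1`. One molecule, `[CH2:7]=[N+:6]([O-:8])c1ccccc1`, has a phenyl ring on N6, and N6 carries a formal positive charge. N6 is double-bonded to C7, a methylene end with two hydrogens, and single-bonded to O8, which carries the formal negative charge. The other molecule, `C[C:1]#[C:3]c1ncco1`, has a carbon-carbon triple bond between C1 and C3. C1 bears a methyl group. C3 bears an oxazole ring, joined through the ring carbon that stands between the ring nitrogen and the ring oxygen. The step drawn here, read from left to right, is a 1,3-dipolar cycloaddition of a nitrone to an alkyne. The three atoms C7, N6 and O8 span the two ends of the triple bond. C7-C3 forms, joining the methylene end to the carbon with the oxazole ring, and O8-C1 forms, joining the oxygen to the carbon with the methyl group. C7-N6 drops to a single bond, and C3-C1 drops to a double bond. The new feature of `C[C:1]1=[C:3](c2ncco2)[CH2:7][N:6](c2ccccc2)[O:8]1` is a ring of five atoms, closed by those two new bonds. In that ring C1 bears O8 and the methyl group, C3 bears C7 and the oxazole ring, and N6 and O8 carry no formal charge. The geometries come from B3LYP-D3(BJ)/def2-SVP; the barriers, electronic energies in the gas phase, count from the complex of the two partners. This step's barrier is 14.7 kcal/mol at B3LYP/def2-SVP and 13.7 kcal/mol at B3LYP-D3(BJ)/def2-SVP: it moves by -1.0 kcal/mol. In its class 55 steps are computed alike, median move -1.9 kcal/mol; eight of ten of those steps lie between -3.0 kcal/mol and -0.6 kcal/mol: this step lies inside that span. In eight of ten or more of these steps the class's median, added to the barrier at B3LYP/def2-SVP, gave the barrier at B3LYP-D3(BJ)/def2-SVP to within 1.3 kcal/mol: on a next step of the class computed alike allow for that much. With nothing added this step's barriers at B3LYP/def2-SVP and at B3LYP-D3(BJ)/def2-SVP lie 1.0 kcal/mol apart; adding the median gives 12.8 kcal/mol and leaves 0.9 kcal/mol: within the allowance. The 55 steps counted include this step.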